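What sits on the reacting atoms can be read from the drawing of the reaction: `C[c:3]1[n:6][n:8][n:7](-c2ccc(-c3ccoc3)cc2)[n:2]1>>C[C:3]#[N+:2][N-:7]c1ccc(-c2ccoc2)cc1.[N:6]#[N:8]`.

As drawn, from left to right, this step is a loss of dinitrogen from a 2,5-disubstituted tetrazole to a nitrile imine.

What does the reactant look like? Its ring has five atoms, one carbon and four nitrogens, and runs C3, N6, N8, N7, N2 and back to C3. A methyl group sits on C3. An aryl group sits on N7. This aryl group is a benzene ring that carries, para to its bond to N7, a furan ring attached through a carbon that is not bonded to the furan oxygen. N2, N6 and N8 carry no substituent. N2 stands between the two substituted ring atoms, and N6 and N8 form the other path between them.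

Which bonds are lost? Two bonds of the ring break, C3-N6 and N7-N8. These two cuts divide the five ring atoms into two sets: N6 with N8, and C3 with N2 and N7. The methyl group, the benzene ring and the furan ring stay as drawn.

Does any new connection appear? None does, as drawn. Each bond in the products joins two atoms that are already bonded in the reactant. What changes among the remaining bonds is their order, at C3-N2 and at N8-N6.

What is new in the products? One is `[N:6]#[N:8]`, dinitrogen, with a triple bond between N6 and N8 and nothing else attached. The other is the open chain `C[C:3]#[N+:2][N-:7]c1ccc(-c2ccoc2)cc1`. It has a triple bond between C3 and N2, a formal positive charge on N2 and a formal negative charge on N7, which bears the aryl group.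

In this class one molecule passes through the saddle point; level, geometries and harmonic frequencies: B3LYP-D3(BJ)/def2-SVP; an ideal gas, 298.15 K, 1 atm; barriers count from the minimum at the reactant end of the path.

A Gibbs free energy of activation adds to the electronic barrier the changes in zero-point energy, thermal enthalpy and, times minus the temperature, entropy.

A correction of -4.1 kcal/mol leads from 39.1 kcal/mol in electronic energy to 35.0 kcal/mol in free energy.

The entropy term alone comes to -1.1 kcal/mol: a single molecule keeps its translation and nearly all its rotation on the way to the saddle point.

56 reactions counted for the class: a median correction of -4.3 kcal/mol, four in five between -4.9 kcal/mol and -3.9 kcal/mol; here it lies inside that range.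

What to try on a further reaction of the class: take off 4.3 kcal/mol, allow a margin of 0.6 kcal/mol; at least four cases in five stayed inside that.

For this reaction the median correction gives 34.8 kcal/mol, the computed barrier 35.0 kcal/mol: a gap of 0.2 kcal/mol, inside the margin.

How often such an estimate holds was counted on some computed cases of the class; for further cases it may hold less often.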